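Let us start with what is drawn. In `Br[c:6]1o[cH:7][cH:3][cH:1]1` the bromine sits on C6, next to the ring oxygen, and C7 on the other side of that oxygen carries only hydrogen. In `O=C1C=C(F)C(=O)[CH:4]=[CH:5]1` the reacting carbons C4 and C5 each stand beside a carbonyl group, and the fluorine sits on the other double bond of the ring. C6-C5 forms and C7-C4 forms, so a six-membered ring closes and we arrive at `O=C1C(F)=CC(=O)[C@H]2[C@@H]1[C@@H]1C=C[C@@]2(Br)O1`, with the bromine on a bridgehead carbon. At the saddle point the reacting atoms form a ring of six atoms, in the exo arrangement.

What would one expect from these structures alone? The forecaster reasoned that the furan ring is a reluctant diene and that giving up its cyclic conjugation should cost something on the way up. It reasoned that the same cost should limit the energy released. The forecaster judged the quinone to be a good partner, with the fluorine expected to help from a distance. The bromine and the fused ring were expected to change the picture only slightly.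

Now we need an energy, and a convention: what follows is electronic energy at ωB97M-V/def2-TZVP on geometries from B3LYP-D3(BJ)/def2-SVP in the gas phase wherever nothing else is named, with each barrier counted from the separated molecules. For our saddle point the calculation gives a barrier in electronic energy above the separated molecules at ωB97M-V/def2-TZVP//B3LYP-D3(BJ)/def2-SVP in the gas phase that comes to 15.7 kcal/mol. On the climb, the blind forecast of 18.0 kcal/mol for the barrier in electronic energy above the separated molecules at ωB97M-V/def2-TZVP//B3LYP-D3(BJ)/def2-SVP in the gas phase was 2.3 kcal/mol too high. For the other side of the hill we have a reaction energy of -13.0 kcal/mol in electronic energy between the separate, relaxed molecules of the two sides at ωB97M-V/def2-TZVP//B3LYP-D3(BJ)/def2-SVP in the gas phase. The blind forecast of -10.0 kcal/mol for the reaction energy in electronic energy between the separate, relaxed molecules of the two sides at ωB97M-V/def2-TZVP//B3LYP-D3(BJ)/def2-SVP in the gas phase was 3.0 kcal/mol too high.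

That same saddle point can be quoted in other kinds of energy. With vibrations in the ground state included, going from electronic energy to electronic energy with zero-point energy at B3LYP-D3(BJ)/def2-SVP in the gas phase moves the barrier, counted from the separated molecules, by 0.9 kcal/mol, which counts as about the same. Next, going from electronic energy to enthalpy at B3LYP-D3(BJ)/def2-SVP in the gas phase moves the barrier, counted from the separated molecules, by 0.4 kcal/mol, which counts as about the same. The free energy is another matter, and we write down a barrier in free energy (harmonic, 1 atm) above the separated molecules at ωB97M-V/def2-TZVP//B3LYP-D3(BJ)/def2-SVP in the gas phase that comes to 30.2 kcal/mol. Treating the soft vibrations differently, we get a barrier in free energy (low modes after Grimme, 1 atm) above the separated molecules at ωB97M-V/def2-TZVP//B3LYP-D3(BJ)/def2-SVP in the gas phase that comes to 30.9 kcal/mol. The standard state of a free energy for dissolved species is a fixed concentration of one mole per litre for each species, where the gas convention fixes a pressure. On that basis we find a barrier in free energy (harmonic, 1 M) above the separated molecules at ωB97M-V/def2-TZVP//B3LYP-D3(BJ)/def2-SVP in the gas phase that comes to 28.3 kcal/mol.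

Then the method, on frozen geometries: with the saddle point and the minima on both sides kept as optimised at B3LYP-D3(BJ)/def2-SVP, the barrier in electronic energy above the separated molecules in the gas phase comes to 12.7 kcal/mol at B3LYP-D3(BJ)/def2-SVP, 8.6 kcal/mol at PBE0-D3(BJ)/def2-SVP, 14.8 kcal/mol at ωB97X-D/def2-SVP and 15.7 kcal/mol at ωB97M-V/def2-TZVP. Against the geometry's own method, set against B3LYP-D3(BJ)/def2-SVP, PBE0-D3(BJ)/def2-SVP//B3LYP-D3(BJ)/def2-SVP lowers the barrier, counted from the separated molecules, by 4.2 kcal/mol, both in electronic energy in the gas phase. In the other direction, set against B3LYP-D3(BJ)/def2-SVP, ωB97X-D/def2-SVP//B3LYP-D3(BJ)/def2-SVP raises the barrier, counted from the separated molecules, by 2.1 kcal/mol, both in electronic energy in the gas phase.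

Finally the surroundings. Going from the gas phase to the SMD (solvation model based on density) continuum model of toluene at B3LYP-D3(BJ)/def2-SVP, in electronic energy, moves the barrier, counted from the separated molecules, by 0.5 kcal/mol, which counts as about the same. For the polar medium, going from the gas phase to a conductor-like polarizable continuum model of acetonitrile at B3LYP-D3(BJ)/def2-SVP, in electronic energy, lowers the barrier, counted from the separated molecules, by 1.2 kcal/mol.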